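How far along its path does the saddle point of the step `[BH3-:7][NH3+:8].FC(F)(F)[C:6](c1ccncc1)=[O:5]>>[BH2:7][NH2:8].FC(F)(F)[C@H:6](c1ccncc1)[OH:5]` lie, how does that go with the reaction energy, and does this step go with its class?

C6, the carbonyl carbon of the ketone `[O:5]=[C:6](c1ccncc1)C(F)(F)F`, carries a trifluoromethyl group on one side and a pyridine ring on the other. That ring is joined to C6 through the ring carbon opposite the ring nitrogen. O5 is the carbonyl oxygen and carries no other group. In the amine borane `[BH3-:7][NH3+:8]`, B7 and N8 are bonded to each other. B7 carries three hydrogens, H7 among them, and a formal negative charge. N8 carries three hydrogens, H8 among them, and a formal positive charge. Hydrogens are the sole substituents on B7 and N8.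

The step drawn here, read from left to right, is a transfer of two hydrogens from an amine borane to a carbonyl group.

As drawn, two bonds form and two break. H8 moves from N8 to O5, so H8-N8 breaks and H8-O5 forms. H7 moves from B7 to C6, so B7-H7 breaks and H7-C6 forms. The two hydrogens thus start on neighbouring atoms, B7 and N8, and end on neighbouring atoms, C6 and O5, and all four changes are drawn in the same step. C6-O5 drops to a single bond, and O5 becomes the oxygen of a hydroxyl group.

The right-hand side holds two molecules. In the alcohol `[OH:5][C@@H:6](c1ccncc1)C(F)(F)F`, C6 carries four different groups: the former H7, the hydroxyl group, the trifluoromethyl group and the pyridine ring. C6 is therefore a stereocentre, drawn here with one configuration. The trifluoromethyl group and the pyridine ring stay attached to C6 as they were in the ketone, and the ring nitrogen keeps its place in the ring. In the other product, `[BH2:7][NH2:8]`, B7 and N8 remain joined, each carries two hydrogens, and both are drawn with zero formal charge.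

The bonds to follow along the path are therefore H8-O5, H7-C6, H8-N8 and B7-H7.

At B3LYP-D3(BJ)/def2-SVP in the gas phase: electronic energies, counted from the complex of the two partners; a bond's progress is the share made of its change in Wiberg bond order between the path's two ends. 5.8 kcal/mol up to the saddle point, -22.8 kcal/mol from end to end of the path. The saddle point in numbers: H8-O5 1.46 Å (bond order 0.22), H7-C6 1.44 Å (bond order 0.37), H8-N8 1.11 Å (bond order 0.67) and B7-H7 1.35 Å (bond order 0.54). 33%: so far, on the mean, the four forming and breaking bonds have come at the saddle point; over 235 steps of the class, computed alike, the median is 38%, and the middle eight tenths run from 34% to 40%: this step lies at the lower edge of that span, within a point of its end. Cut in two at their median reaction energy, -17.5 kcal/mol, these steps part so: the more downhill half has its saddle points at a median of 36%, the other half at 39%: in this class the bonds have come less far at the saddle points of the more downhill steps; this step is of the more downhill half. Three classes computed alike, in the order of their median reaction energies, each with that median and with the median of how far the bonds have come at its saddle points: 163 steps of the kind a 1,3-dipolar cycloaddition of a nitrile imine to an alkyne: -107.9 kcal/mol, 15%; this step's own class, 235 steps: -17.5 kcal/mol, 38%; 72 steps of the kind a [3,3]-sigmatropic shift of an allylic azide (Winstein rearrangement): +3.5 kcal/mol, 52%. In this step's class the bonds have come within 4 points of the class's median in eight of ten or more of the steps: so much to allow for on a next step of the class; less far the more downhill that next step is.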